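`Br[C:9](=[CH2:6])[CH:8]=[O:1].CCO[CH:2]=[CH2:3]>>CCO[C@@H:2]1[CH2:6][C:9](Br)=[CH:8][O:1][CH2:3]1`

`F[C:9](=[CH2:6])[CH:8]=[O:1].CCO[CH:2]=[CH2:3]>>CCO[C@@H:2]1[CH2:6][C:9](F)=[CH:8][O:1][CH2:3]1`

One class holds both reactions shown: taken from left to right as drawn, either one is a hetero-Diels-Alder reaction of a heterodiene with an alkene.

The bromo member carries a bromine atom on C9 and the fluoro member a fluorine atom on the same carbon; that is the one change between them. On the left-hand side of each reaction stand two separate molecules: an aldehyde, in which C6 is double-bonded to C9, C9 is single-bonded to C8 and C8 is double-bonded to O1, and ethyl vinyl ether, with a double bond between C2 and C3 and its ethoxy group on C2. On the right-hand side stands one molecule, with a six-membered ring of C2, C6, C9, C8, O1 and C3. This side has two bonds that the left-hand side lacks: C6-C2 forms and O1-C3 forms. The three double bonds of the left-hand side are gone: C6-C9 drops to a single bond, C8-O1 drops to a single bond and C2-C3 drops to a single bond, while C9-C8 rises to a double bond. On the left-hand side the halogen sits on the carbon next to C6, an end of the new bond C6-C2, and next to C8. On the right-hand side its carbon C9 is a ring atom at one end of the new double bond. C9 is an end of neither newly formed ring bond, and both of its carbon-carbon bonds change.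

Structures are not part of the comparison: reactants and products are those optimised at B3LYP-D3(BJ)/def2-SVP for both levels; either member's reaction energy is a difference between the separate, relaxed molecules of the two sides: right-hand side less left-hand side; the reaction energies compared are electronic ones, for the gas phase; reaction energies are ranked with their signs, the more negative being the lower, and not ranked at 1.0 kcal/mol or less apart.

The bromo member's reaction energy at B3LYP-D3(BJ)/def2-SVP amounts to -28.0 kcal/mol, the fluoro member's to -25.3 kcal/mol: the bromo member is lower in reaction energy by 2.7 kcal/mol.

For the reaction energy at ωB97M-V/def2-TZVP the calculation returns -27.7 kcal/mol for the bromo member and -25.4 kcal/mol for the fluoro member, so that the bromo member lies 2.3 kcal/mol lower.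

Run the fluoro member's reaction forwards and the bromo member's backwards, on paper: the energy of that exchange is the fluoro member's reaction energy less the bromo member's.

On going from B3LYP-D3(BJ)/def2-SVP to ωB97M-V/def2-TZVP the reaction energy of the bromo member shifts by +0.3 kcal/mol, the one of the fluoro member by -0.1 kcal/mol; the difference between the two changes by 0.4 kcal/mol, from +2.7 kcal/mol to +2.3 kcal/mol.

In this class, where 112 pairs of 141 reactions are counted, a pair's difference changes by a median of 0.2 kcal/mol, against 0.7 kcal/mol for a reaction energy alone, both as sizes; in eight pairs out of ten the change is 0.6 kcal/mol or less; a lower member is named at B3LYP-D3(BJ)/def2-SVP in 76 pairs; at ωB97M-V/def2-TZVP that member stays lower in 74, gives way in none, and the call is too close in 2; this pair was itself counted.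

Looking ahead to the next pair of this class, take the difference as it stands at B3LYP-D3(BJ)/def2-SVP and use that value at ωB97M-V/def2-TZVP: eight pairs out of ten stay within 0.6 kcal/mol; in 74 of the 76 ranked pairs the lower member stays the same; for a single reaction energy the median shift is 0.7 kcal/mol, two times the difference's 0.2 kcal/mol or more; the 0.6 kcal/mol reflects how the differences scatter, not how accurate either level is.

For this pair the rule is off by 0.4 kcal/mol, a miss within the 0.6 kcal/mol that covers eight pairs in ten; and the bromo member keeps the lower reaction energy from B3LYP-D3(BJ)/def2-SVP to ωB97M-V/def2-TZVP.

How often such an estimate holds was counted on some computed cases of the class; for further cases it may hold less often.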